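The bonds that form and break belong to this step: `[Pd:3]([CH2:1][CH2:5]c1c(c(Cl)ccc1)NNC(c1ccc(F)cc1)=O)([Br:2])<-[P:4](c1c(-c2ccccc2)cccc1)(C(C)(C)C)C(C)(C)C>>[PdH:3]<-1(<-[P:4](C(C)(C)C)(c2ccccc2-c2ccccc2)C(C)(C)C)([Br:2])<-[CH2:1]=[CH:5]1c1c(NNC(c2ccc(cc2)F)=O)c(ccc1)Cl` By the drawing, Pd3-H5 forms, and C5-H5 breaks; C5 joins Pd3 as part of the bound alkene. What happens here is the loss of a beta hydrogen from a palladium alkyl to the metal. In the drawing, C1 is a methylene attached to Pd3, and C5 carries an aryl ring. The ring carbon next to that attachment bears a nitrogen-nitrogen chain capped by a fluorobenzoyl group, and the following ring carbon bears chlorine. At the start Pd3 holds a biphenylyl di-tert-butylphosphine and bromide. Both P4 and Br2 stay attached to Pd3 in the end structure. Geometries and energies were produced by a neural network potential, OrbMol v2. Is the moving hydrogen free of the metal before the step begins? The drawing omits it, but at the start H5 and C5 are already held by Pd3, an agostic contact. Which groups face each other across the metal? At the start C1 stands across Pd3 from P4, at the end the former H5 from Br2, and no rearranged form was examined. How far has the hydrogen travelled at the top of the path? C5-H5 passes from 1.20 Å in the first minimum to 1.62 Å at the transition state, and Pd3-H5 is 1.56 Å in the transition structure and 1.52 Å in the second minimum. What does the carbon that gives up the hydrogen do? Pd3-C5 passes from 2.31 Å in the first minimum to 2.27 Å at the saddle point. What happens to the link between the metal and the methylene, and to the carbon pair that becomes the alkene? Pd3-C1 goes from 2.01 Å through 2.13 Å at the transition state to 2.35 Å, while C1-C5 is 1.48 Å in the first minimum, 1.40 Å at the transition state and 1.36 Å in the second minimum. How do the other ligands respond? In the first minimum Pd3-P4 is 2.41 Å, at the saddle point 2.34 Å, in the second minimum 2.27 Å, and at the saddle point Pd3-Br2 reads 2.52 Å; it is 2.47 Å in the first minimum and 2.56 Å in the second minimum. The three geometries now receive their energies. OrbMol v2 imitates ωB97M-V/def2-TZVPD; a small network taught at that level on like steps corrected the electronic energies. All values below stand on that corrected scale. Gas-phase electronic energy is meant, measured from the first minimum. The path passes through a saddle point 2.1 kcal/mol above the start. A single initial conformer lies behind the barrier. The end lies 3.1 kcal/mol below the start. How firm are these figures? One barrier of the step, forward or back, is near the error of the method. What does the scale leave out? The electronic energies hold no zero-point energy, and a hydrogen moves in this step.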